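The fluoro member: `F[C:9]1=[CH:8][CH:7]=[CH:5][C@H:2]1[SiH3:4]>>F[C:9]1([SiH3:4])[CH:8]=[CH:7][CH:5]=[CH:2]1`. The 4-bromophenyl member: `Brc1ccc([C:9]2=[CH:8][CH:7]=[CH:5][C@@H:2]2[SiH3:4])cc1>>Brc1ccc([C:9]2([SiH3:4])[CH:2]=[CH:5][CH:7]=[CH:8]2)cc1`.

As drawn, from left to right, either reaction is a [1,5]-sigmatropic shift of a silyl group around a cyclopentadiene ring.

One group separates the two starting materials: the substituent on C9 is a fluorine atom in the fluoro member and a 4-bromophenyl ring in the 4-bromophenyl member, and the rest of the drawing is the same. Each starting material is a cyclopentadiene whose saturated ring carbon, C2, carries a silyl group and a hydrogen. C2 is bonded to C9 and to C5, and the ring double bonds are drawn at C9-C8 and C7-C5. The silyl group moves from C2 to its neighbour C9: Si4-C2 breaks and Si4-C9 forms in the same step. Around the ring, C2-C5 rises to a double bond, C8-C7 rises to a double bond, C9-C8 drops to a single bond, and C7-C5 drops to a single bond. The changed group sits directly on C9, the ring carbon at which Si4-C9 forms. Each product is again a cyclopentadiene, now with C9 as its saturated ring carbon. There C9 holds the silyl group and the fluorine atom in the fluoro member, and the silyl group and the 4-bromophenyl ring in the 4-bromophenyl member.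

The level and the medium stay the same throughout: B3LYP-D3(BJ)/def2-SVP, in the gas phase; two barriers that lie 1.0 kcal/mol or less apart count as too close to call; both members' barriers are counted from the reactant at its lowest located minimum; each structure is optimised at B3LYP-D3(BJ)/def2-SVP, and the harmonic frequencies are computed on it at the same level; for the free energies every molecule counts as an ideal gas at 1 atm and 298.15 K.

In electronic energy the barrier is 19.8 kcal/mol for the fluoro member and 17.2 kcal/mol for the 4-bromophenyl member; the gap is 2.6 kcal/mol, and the lower barrier is the 4-bromophenyl member's.

In free energy one finds a barrier of 20.1 kcal/mol for the fluoro member and of 17.3 kcal/mol for the 4-bromophenyl member: the two lie 2.8 kcal/mol apart, and the 4-bromophenyl member has the lower barrier.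

The barriers move by +0.3 kcal/mol for the fluoro member and by +0.1 kcal/mol for the 4-bromophenyl member between electronic energy and free energy; taken as the 4-bromophenyl member's barrier less the fluoro member's, the gap is -2.6 kcal/mol in electronic energy and -2.8 kcal/mol in free energy, a move of 0.2 kcal/mol.

Taking the counted pairs of the class together, 132 pairs of 107 reactions, barriers move by 0.5 kcal/mol in the median, gaps by 0.3 kcal/mol, each taken without its sign; in eight of ten pairs the gap moves by 0.6 kcal/mol at most; counted over the 98 pairs whose gap is called in electronic energy: the same order in free energy in 93, the other order in none, too close to call in 5; this pair is one of those counted.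

Should a further pair of this class come up, what the gap is in electronic energy serves as the estimate in free energy, and eight of ten stay within 0.6 kcal/mol of that; the barriers themselves move somewhat further: 0.5 kcal/mol in the median against 0.3 kcal/mol, less than twice as far; what is counted is what the change of the kind of energy does to a pair's gap, not the error of the harmonic treatment.

Here the gap moves by 0.2 kcal/mol, which is within the allowance of 0.6 kcal/mol; the order of the two holds, with the 4-bromophenyl member the lower in electronic energy as in free energy.

How often such an estimate holds was counted on some computed cases of the class; for further cases it may hold less often.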